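`C=CC[N+:9](=[CH2:4])[O-:2].OC[C:7]#[CH:8]>>C=CC[N:9]1[CH2:4][C:7](CO)=[CH:8][O:2]1`

`C=CC[N+:9](=[CH2:4])[O-:2].C[C:7]#[CH:8]>>C=CC[N:9]1[CH2:4][C:7](C)=[CH:8][O:2]1`

Each of the two reactions drawn here, read from left to right, is a 1,3-dipolar cycloaddition of a nitrone to an alkyne.

The nitrone is the same in both reactions: N9 carries an allyl group, is double-bonded to the methylene carbon C4 and holds the positive charge, while O2 on N9 holds the negative charge. In the hydroxymethyl member and in the methyl member alike, the three-atom unit O2, N9, C4 meets the two carbons of a terminal alkyne, C7 and C8, with C8 carrying its hydrogen. Two bonds form, in the same way in both: C4-C7 and O2-C8. C4-N9 drops to a single bond, and C7-C8 goes from a triple to a double bond. The carbon-carbon double bond of the allyl group stands untouched in the drawing. One group separates the two reactions, and it is the group on C7: a hydroxymethyl group in the hydroxymethyl member, a methyl group in the methyl member. It sits directly on a reacting atom, the alkyne carbon that gains the new bond to C4. Each product is a five-membered ring running N9, C4, C7, C8, O2 and back to N9, with no formal charges; the allyl group stays on N9 and the member's own group on C7.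

All barriers here are electronic energies in the gas phase; a gap is called only where it is larger than 1.0 kcal/mol; the zero of both barriers is the separated molecules; the energies at both levels rest on the geometries optimised at B3LYP-D3(BJ)/def2-SVP. The hydroxymethyl member comes to a barrier of 7.2 kcal/mol at B3LYP-D3(BJ)/def2-SVP, the methyl member to one of 10.3 kcal/mol: the two lie 3.1 kcal/mol apart, and the hydroxymethyl member has the lower barrier. The barriers at ωB97M-V/def2-TZVP are 12.3 kcal/mol for the hydroxymethyl member and 15.1 kcal/mol for the methyl member: the hydroxymethyl member has the lower barrier, by 2.8 kcal/mol. From B3LYP-D3(BJ)/def2-SVP to ωB97M-V/def2-TZVP the hydroxymethyl member's barrier moves by +5.1 kcal/mol and the methyl member's by +4.8 kcal/mol; with its sign, as the methyl member's barrier less the hydroxymethyl member's, the gap reads +3.1 kcal/mol and then +2.8 kcal/mol: a move of 0.3 kcal/mol. Taking the counted pairs of the class together, 258 pairs of 264 reactions, a single barrier moves by a median of 4.9 kcal/mol, the gap of a pair by a median of 0.5 kcal/mol, signs left aside; eight of ten gaps stay within 1.0 kcal/mol; 180 of the pairs have a gap that is called at B3LYP-D3(BJ)/def2-SVP: at ωB97M-V/def2-TZVP the order is kept in 148 of these, turned round in 1 and too close to call in 31; this pair is one of those counted. With a further pair of the class in view, the gap at ωB97M-V/def2-TZVP is estimated as the gap at B3LYP-D3(BJ)/def2-SVP, plus or minus 1.0 kcal/mol in eight cases of ten; a barrier by itself moves by 4.9 kcal/mol in the median, at least twice as far as a gap (0.5 kcal/mol); these numbers leave aside how near either level comes to the truth. With 0.3 kcal/mol, the move of this pair's gap lies within the allowance of 1.0 kcal/mol; and the order stands: the lower barrier is the hydroxymethyl member's at B3LYP-D3(BJ)/def2-SVP and at ωB97M-V/def2-TZVP.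

How often such an estimate holds was counted on some computed cases of the class; for further cases it may hold less often.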